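`COC(=O)[C:3]1=[C:5](c2ccc(Cl)cc2)[CH2:7][N:2]=[N:6][CH2:8]1`

Note to self: read the drawing before touching any energy. The ring of the reactant has six members, four carbons and two nitrogens. C3 carries the methyl ester group and C5 carries the chlorophenyl group, and the ring double bond joins these two carbons. C7 and C8 are the ring methylene carbons: C7 sits on C5, C8 sits on C3. N2 is attached to C7, N6 is attached to C8, and a double bond joins N2 and N6.

The step as drawn: `COC(=O)[C:3]1=[C:5](c2ccc(Cl)cc2)[CH2:7][N:2]=[N:6][CH2:8]1>>COC(=O)[C:3]([C:5](c1ccc(Cl)cc1)=[CH2:7])=[CH2:8].[N:2]#[N:6]`.

As drawn, from left to right, this step is a retro-Diels-Alder loss of dinitrogen from a 3,6-dihydropyridazine to a diene.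

C7-N2 and C8-N6 break. C7-C5 and C3-C8 rise to double bonds, C5-C3 drops to a single bond, and N6-N2 rises to the triple bond of dinitrogen.

The forecaster reasoned that the driving force would come almost entirely from the new triple bond and the conjugated diene. It reasoned that this gain would outweigh the loss of two carbon-nitrogen single bonds and a nitrogen-nitrogen double bond. The forecaster expected aryl and ester conjugation to add a bit of drive, while twisting in the product should take some back. The forecaster reasoned that the stability of dinitrogen should ease the barrier, but two sigma bonds breaking in concert should still cost energy. The conjugating groups should lower the climb slightly.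

Convention first: what follows is electronic energy at ωB97M-V/def2-TZVP on geometries from B3LYP-D3(BJ)/def2-SVP in the gas phase wherever nothing else is named, with each barrier counted from the reactant at its lowest located minimum. The ring has to cross a barrier in electronic energy above the reactant at its lowest located minimum at ωB97M-V/def2-TZVP//B3LYP-D3(BJ)/def2-SVP in the gas phase that comes to 12.8 kcal/mol. For the height of the climb, the blind forecast of 31.0 kcal/mol for the barrier in electronic energy above the reactant at its lowest located minimum at ωB97M-V/def2-TZVP//B3LYP-D3(BJ)/def2-SVP in the gas phase came out 18.2 kcal/mol too high.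

Now up the ladder of energy kinds. One rung on, the ring faces a barrier in electronic energy with zero-point energy above the reactant at its lowest located minimum at ωB97M-V/def2-TZVP//B3LYP-D3(BJ)/def2-SVP in the gas phase that comes to 10.9 kcal/mol.

The enthalpy of activation is the enthalpy of the saddle point minus that of the reactant: electronic energy plus zero-point energy, thermal energy and the pressure-volume term.

For this step the calculation gives a barrier in enthalpy above the reactant at its lowest located minimum at ωB97M-V/def2-TZVP//B3LYP-D3(BJ)/def2-SVP in the gas phase that comes to 11.1 kcal/mol. Free energy comes next, and the harmonic treatment has a barrier in free energy (harmonic, 1 atm) above the reactant at its lowest located minimum at ωB97M-V/def2-TZVP//B3LYP-D3(BJ)/def2-SVP in the gas phase that comes to 10.9 kcal/mol. Changing the standard state brings a barrier in free energy (harmonic, 1 M) above the reactant at its lowest located minimum at ωB97M-V/def2-TZVP//B3LYP-D3(BJ)/def2-SVP in the gas phase that comes to 10.9 kcal/mol. With the low modes treated after Grimme, the figure is a barrier in free energy (low modes after Grimme, 1 atm) above the reactant at its lowest located minimum at ωB97M-V/def2-TZVP//B3LYP-D3(BJ)/def2-SVP in the gas phase that comes to 10.8 kcal/mol. The same treatment at the other standard state leaves a barrier in free energy (low modes after Grimme, 1 M) above the reactant at its lowest located minimum at ωB97M-V/def2-TZVP//B3LYP-D3(BJ)/def2-SVP in the gas phase that comes to 10.8 kcal/mol.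

Now where the step leads. The step ends with a reaction energy of -31.8 kcal/mol in electronic energy between the minima at the two ends of the path at B3LYP-D3(BJ)/def2-SVP in the gas phase. The same step carries a reaction energy of -37.5 kcal/mol in electronic energy between the minima at the two ends of the path at ωB97M-V/def2-TZVP//B3LYP-D3(BJ)/def2-SVP in the gas phase. Last comes a reaction energy of -35.7 kcal/mol in electronic energy between the separate, relaxed molecules of the two sides at ωB97M-V/def2-TZVP//B3LYP-D3(BJ)/def2-SVP in the gas phase.

The blind forecast of -46.0 kcal/mol for the reaction energy in electronic energy between the separate, relaxed molecules of the two sides at ωB97M-V/def2-TZVP//B3LYP-D3(BJ)/def2-SVP in the gas phase came out 10.3 kcal/mol too low.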